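What changes in the step `Br[C:4]1=[CH:5][CH2:3][CH2:2]1>>Br[C:4]([CH:5]=[CH2:3])=[CH2:2]`, how high is its barrier in two kinds of calculation, and what does that say for a next step of the same class? As drawn, from left to right, this step is an electrocyclic ring opening of a cyclobutene. The bond to be broken is C3-C2, the single bond between the two methylene carbons. No bond has to be made between atoms that are unbonded in the reactant; the other three changes are changes of bond order. C3-C5 rises to a double bond, C4-C2 rises to a double bond, and C5-C4 drops to a single bond. The reactant has a four-membered ring of carbon atoms, running from C4 to C5, on to C3, on to C2 and back to C4. Its one double bond is C5-C4, and C3-C2 shares no atom with it. C4 bears the bromine and has no hydrogen. C5 bears one hydrogen. C3 and C2 bear two hydrogens each. Bromine is the only substituent on the ring, and the carbon-bromine bond stands outside the change: bromine stands on C4 on both sides of the arrow, and each carbon keeps its hydrogens. The product has no ring. What is new in it is an open chain of four carbons with two double bonds and a methylene end on each of them: C2 on C4 and C3 on C5. C4 now bears bromine, C2 and C5; C5 bears one hydrogen, C3 and C4. Electronic energies in the gas phase, barriers from the reactant at its lowest located minimum; both levels on geometries from B3LYP-D3(BJ)/def2-SVP. From B3LYP-D3(BJ)/def2-SVP to ωB97M-V/def2-TZVP this step's barrier goes from 35.5 kcal/mol to 37.6 kcal/mol: by +2.1 kcal/mol. Among the 208 steps of its class computed alike the median move is +3.4 kcal/mol; between +1.7 kcal/mol and +4.7 kcal/mol lie eight of ten: this step lies inside that span. A next step of this class computed alike: its barrier at B3LYP-D3(BJ)/def2-SVP plus the class's median, give or take 1.7 kcal/mol, is what to expect at ωB97M-V/def2-TZVP: it held in eight of ten or more of these steps. This step's own sum, 38.9 kcal/mol, misses its barrier at ωB97M-V/def2-TZVP by 1.3 kcal/mol: within the allowance.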